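`CC(=O)[C:2]#[N+:5][O-:7].C[C:9]#[CH:1]`

An acetyl group sits directly on C2 of the nitrile oxide `CC(=O)[C:2]#[N+:5][O-:7]`, the carbon at one end of the chain C2, N5, O7. That carbon is triple-bonded to N5, which carries the positive formal charge, and O7 at the other end carries the negative one. The partner is propyne, `C[C:9]#[CH:1]`, a three-carbon alkyne: a methyl group sits on C9, and C1 at the open end of the triple bond bears a hydrogen. The two molecules join end to end. C2-C9 forms between the acetyl-bearing carbon and the methyl-bearing carbon, and O7-C1 forms between the oxygen and the hydrogen-bearing carbon. The product `CC(=O)[c:2]1[n:5][o:7][cH:1][c:9]1C` holds a new ring of five atoms, C2, N5, O7, C1 and C9, with no triple bond and no formal charge left, and O7 now stands between N5 and C1.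

For this reaction's class there is a card (the numbers of one class's reactions, counted together), made from 47 reactions that we computed ourselves; as drawn, each is a 1,3-dipolar cycloaddition of a nitrile oxide to an alkyne; they all pair a nitrile oxide with a terminal alkyne; for each the path counted is the one that bonds the substituted carbon of the alkyne to the carbon end of the dipole. Measured from the separated molecules, every barrier here is an electronic energy at ωB97M-V/def2-TZVP//B3LYP-D3(BJ)/def2-SVP in the gas phase. Half of the card's barriers lie under 14.2 kcal/mol, half over it; the middle eight tenths reach from 10.7 kcal/mol to 16.7 kcal/mol. On its own members, one left out at a time, the card's estimate errs by 1.9 kcal/mol on the mean and stays within two kcal/mol for 66% of them. Made without this reaction, the estimate is 14.4 kcal/mol. Computed for this reaction itself, the barrier is 14.1 kcal/mol. Among the card's barriers this one lies inside the span that holds eight of ten. The estimate stands 0.3 kcal/mol too high, which is smaller than the 1.9 kcal/mol that the card errs by on the mean. At the saddle point, eight of ten of the card's reactions show C2-C9 at 2.20 Å to 2.29 Å; estimate 2.25 Å, calculation 2.26 Å; eight of ten of the card's reactions show O7-C1 at 2.26 Å to 2.39 Å; estimate 2.32 Å, calculation 2.38 Å.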